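The methyl member is drawn as `C[C:1]#[N+:9][S-:8].FC(F)(F)/[N:7]=[CH:6]/c1ccccc1>>C[C:1]1=[N:9][S:8][C@@H:6](c2ccccc2)[N:7]1C(F)(F)F`, and the hydrogen member as `[CH:1]#[N+:9][S-:8].FC(F)(F)/[N:7]=[CH:6]/c1ccccc1>>FC(F)(F)[N:7]1[CH:1]=[N:9][S:8][C@H:6]1c1ccccc1`. The two reactions shown share their class: either one, taken from left to right as drawn, is a 1,3-dipolar cycloaddition of a nitrile sulfide to an imine.

The single change is the group on C1: a methyl group in the methyl member, a hydrogen in the hydrogen member. On the left-hand side of each member stand two molecules. One is the nitrile sulfide, a chain of C1, N9 and S8, with a triple bond joining C1 and N9, a formal positive charge on N9 and a formal negative charge on S8. The other is the imine, the same molecule in both members: N7 is double-bonded to C6, N7 bears a trifluoromethyl group, and C6 bears a phenyl group and a hydrogen. On the right-hand side stands one molecule, a five-membered ring of C1, N9, S8, C6 and N7, with no formal charges. The ring holds two bonds that the left-hand side has not: C1-N7 and S8-C6. No bond is gone outright. C1-N9, triple on the left, is double on the right, and N7-C6 drops to a single bond. On each side the varied group stands directly on C1, itself an atom whose bonds change: C1 is bonded to N9 on the left-hand side, and to N9 and N7 on the right-hand side.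

A difference of 1.0 kcal/mol or less is too close to call; above that, the lower reaction energy is the more negative or less positive one; gas phase and electronic energy are common to the four reaction energies; right-hand side less left-hand side, taken between the separate, relaxed molecules of the two sides: that is either member's reaction energy; the four numbers rest on the structures optimised at B3LYP-D3(BJ)/def2-SVP. Taken at B3LYP/def2-SVP, the reaction energy is -25.0 kcal/mol in the methyl member's case and -30.4 kcal/mol in the hydrogen member's; the two differ by 5.4 kcal/mol, with the hydrogen member the lower. The methyl member has a reaction energy of -35.8 kcal/mol at B3LYP-D3(BJ)/def2-SVP, the hydrogen member one of -38.8 kcal/mol; the difference comes to 3.0 kcal/mol, and the lower value belongs to the hydrogen member. Subtracting the methyl member's reaction energy from the hydrogen member's gives the energy of a formal exchange: the hydrogen member's reaction forwards, the methyl member's backwards. The step from B3LYP/def2-SVP to B3LYP-D3(BJ)/def2-SVP changes the reaction energy of the methyl member by -10.8 kcal/mol and that of the hydrogen member by -8.4 kcal/mol: the difference goes from -5.4 kcal/mol to -3.0 kcal/mol, a change of 2.4 kcal/mol. Within the class (67 counted pairs from 56 reactions), 1.6 kcal/mol is the median size of a difference's change, 9.8 kcal/mol that of a reaction energy's shift; in eight pairs out of ten the change is 2.1 kcal/mol or less; for the 47 pairs that can be ranked at B3LYP/def2-SVP, the ranking at B3LYP-D3(BJ)/def2-SVP is the same in 39, reversed in 1 and too close to call in 7; that count includes this pair. If the pair is a new one of this class, take the difference at B3LYP-D3(BJ)/def2-SVP to be its value at B3LYP/def2-SVP: within 2.1 kcal/mol of that value eight times out of ten; of the 47 ranked pairs the ranking survives in 39; single reaction energies are shifted at least twice as much, 9.8 kcal/mol against 1.6 kcal/mol in the median; the 2.1 kcal/mol reflects how the differences scatter, not how accurate either level is. Carried over unchanged, this pair's difference would be off by 2.4 kcal/mol, outside the 2.1 kcal/mol allowed; the hydrogen member stays the lower member, at B3LYP/def2-SVP and at B3LYP-D3(BJ)/def2-SVP.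

How often such an estimate holds was counted on some computed cases of the class; for further cases it may hold less often.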